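Two bonds have to be made in `Fc1cc(F)cc([C:5]#[N+:9][CH2-:4])c1.C[N:6]=[CH2:8]>>C[N:6]1[CH2:4][N:9]=[C:5](c2cc(F)cc(F)c2)[CH2:8]1`: C5-C8 and C4-N6. Compare the two sides and you can read off two more changes: C8-N6 drops to a single bond, and C5-N9 drops to a double bond. What do you get in the end? You get a five-membered ring of N6, C4, N9, C5 and C8, with the difluorophenyl group on C5 and the methyl group on N6. As drawn, from left to right, this step is a 1,3-dipolar cycloaddition of a nitrile ylide to an imine.

Where do the geometries come from? The saddle point and the minima on both sides were optimised at B3LYP-D3(BJ)/def2-SVP, and each other level in this case is a single point on those geometries. Two questions are now open for you. How high is the barrier at the level of the geometries? And how far does that number differ from level to level?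

Unless the sentence names something else, read every energy as electronic energy at B3LYP-D3(BJ)/def2-SVP in the gas phase and every barrier as measured from the separated molecules. Start with the level of the geometries, then. The calculation gives a 2.6 kcal/mol barrier above the separated molecules, in electronic energy at B3LYP-D3(BJ)/def2-SVP in the gas phase. For the step from start to finish, you have a reaction energy that comes to -65.5 kcal/mol between the separate, relaxed molecules of the two sides, in electronic energy at B3LYP-D3(BJ)/def2-SVP in the gas phase.

What about the other levels? Take them one at a time, and begin with B3LYP/6-31G(d). There the saddle point has a 7.5 kcal/mol barrier above the separated molecules, in electronic energy at B3LYP/6-31G(d)//B3LYP-D3(BJ)/def2-SVP in the gas phase. The step from start to finish comes out with a reaction energy that comes to -60.5 kcal/mol between the separate, relaxed molecules of the two sides, in electronic energy at B3LYP/6-31G(d)//B3LYP-D3(BJ)/def2-SVP in the gas phase. Set against B3LYP-D3(BJ)/def2-SVP, B3LYP/6-31G(d)//B3LYP-D3(BJ)/def2-SVP raises the barrier, counted from the separated molecules, by 4.9 kcal/mol; both barriers are in electronic energy in the gas phase.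

What do you find at B3LYP-D3(BJ)/def2-TZVP? Write down a 4.1 kcal/mol barrier above the separated molecules, in electronic energy at B3LYP-D3(BJ)/def2-TZVP//B3LYP-D3(BJ)/def2-SVP in the gas phase. Beside it goes a reaction energy that comes to -59.7 kcal/mol between the separate, relaxed molecules of the two sides, in electronic energy at B3LYP-D3(BJ)/def2-TZVP//B3LYP-D3(BJ)/def2-SVP in the gas phase. Set against B3LYP-D3(BJ)/def2-SVP, B3LYP-D3(BJ)/def2-TZVP//B3LYP-D3(BJ)/def2-SVP raises the barrier, counted from the separated molecules, by 1.5 kcal/mol; both barriers are in electronic energy in the gas phase.

Now turn to PBE0-D3(BJ)/def2-TZVP. Its saddle point has a 2.7 kcal/mol barrier above the separated molecules, in electronic energy at PBE0-D3(BJ)/def2-TZVP//B3LYP-D3(BJ)/def2-SVP in the gas phase. Next to that you note a reaction energy that comes to -71.5 kcal/mol between the separate, relaxed molecules of the two sides, in electronic energy at PBE0-D3(BJ)/def2-TZVP//B3LYP-D3(BJ)/def2-SVP in the gas phase. Set against B3LYP-D3(BJ)/def2-SVP, PBE0-D3(BJ)/def2-TZVP//B3LYP-D3(BJ)/def2-SVP moves the barrier, counted from the separated molecules, by 0.1 kcal/mol: the two values count as about the same; both barriers are in electronic energy in the gas phase.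

That leaves PBE0-D3(BJ)/def2-SVP. Here you note a reaction energy that comes to -75.8 kcal/mol between the separate, relaxed molecules of the two sides, in electronic energy at PBE0-D3(BJ)/def2-SVP//B3LYP-D3(BJ)/def2-SVP in the gas phase. Set against B3LYP-D3(BJ)/def2-SVP, PBE0-D3(BJ)/def2-SVP//B3LYP-D3(BJ)/def2-SVP moves the barrier, counted from the separated molecules, by 0.8 kcal/mol: the two values count as about the same; both barriers are in electronic energy in the gas phase. And the saddle point itself? It has a 1.8 kcal/mol barrier above the separated molecules, in electronic energy at PBE0-D3(BJ)/def2-SVP//B3LYP-D3(BJ)/def2-SVP in the gas phase, and also an 8.2 kcal/mol barrier above the complex of the two partners, in electronic energy at PBE0-D3(BJ)/def2-SVP//B3LYP-D3(BJ)/def2-SVP in the gas phase. One caution: in a basis of this size each partner borrows the other's basis functions once the two are close, which lowers the complex and the transition state by a few kcal/mol against the separated molecules (basis-set superposition).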